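Bonds to track in `CC[C:2]1=[CH:6][C@@H:9](C)[C:5](=[O:7])[CH2:4]1>>CC[C:2](/[CH:6]=[CH:9]/C)=[CH2:4].[C-:5]#[O+:7]`: C9-C5 and C4-C5 break, and the drawing marks no bond as newly formed. As drawn, from left to right, this step is a cheletropic loss of carbon monoxide from a cyclic ketone to a diene.

The species, for when I come back to this. The reactant, `CCC1=C[C@@H](C)C(=O)C1`, is a cyclic ketone with five carbon atoms in its ring and one double bond in that ring. The products are the open-chain diene `C=C(/C=C/C)CC` and carbon monoxide, `[C-]#[O+]`. Carbon count: eight in the reactant, seven in the diene, one in carbon monoxide. With labels on, `CC[C:2]1=[CH:6][C@@H:9](C)[C:5](=[O:7])[CH2:4]1` goes round the ring as C2, C6, C9, C5, C4 and back to C2.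

Now the account of the step. C5 is the carbonyl carbon, O7 is its oxygen, and C9 and C4 are the two ring neighbours of C5. Breaking C9-C5 and C4-C5 takes C5 and O7 out as one unit, and a chain of four carbons remains, running C4, C2, C6, C9. Inside that chain, C6-C2 drops to a single bond. C9-C6 rises to a double bond, and C2-C4 rises to a double bond. The ring double bond between C2 and C6 thus becomes the single bond between the two double bonds of the diene. C5-O7 is drawn double in the ketone and triple in carbon monoxide, where C5 carries a formal negative charge and O7 a formal positive one.

Now the groups at the reacting atoms. The two carbons that lose C5 are different as drawn. C9 carries a methyl group and one hydrogen, and it is a stereocentre in the reactant. C4 is a methylene with two hydrogens and no other group. Their neighbours differ as well: C6, next to C9, carries one hydrogen, and C2, next to C4, carries an ethyl group and no hydrogen. All of these groups stay in place in the diene. C4 is its unsubstituted methylene end, C9 is its methyl-bearing end, and the ethyl group sits on the inner carbon C2. The C9-C6 double bond is drawn trans, with the methyl group and C2 on opposite sides.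

Energies are electronic, at B3LYP-D3(BJ)/def2-SVP in the gas phase, counted from the minimum at the reactant end of the path; how far a bond has come means the share made of its change in Wiberg bond order between the path's two ends. 52.4 kcal/mol up to the saddle point, +28.2 kcal/mol from end to end of the path. The saddle point has C9-C5 at 2.15 Å (bond order 0.38) and C4-C5 at 2.10 Å (bond order 0.42). 58%: so far, on the mean, the two breaking bonds have come at the saddle point; over 333 steps of the class, computed alike, the median is 58%, and the middle eight tenths run from 56% to 60%: this step lies inside that span. Up to a reaction energy of +28.4 kcal/mol, their median, these steps make up the less uphill half, with saddle points at a median of 57%; the other half at 58%: in this class the two halves do not part clearly; this step is of the less uphill half. Beside two other classes computed alike, from the most downhill on, each with its median reaction energy and the median of how far the bonds have come at its saddle points: 57 steps of the kind a 1,3-dipolar cycloaddition of an azomethine imine to an alkyne: -58.7 kcal/mol, 24%; 299 steps of the kind a 1,3-dipolar cycloaddition of a sulfine (a thiocarbonyl oxide) to an alkene: -30.6 kcal/mol, 37%; this step's own class, 333 steps: +28.4 kcal/mol, 58%. At the more reliable ωB97M-V/def2-TZVP the median reaction energy for the 1,3-dipolar cycloaddition of a sulfine to an alkene would be about -27 kcal/mol in place of -30.6 kcal/mol.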